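Start with the amine oxide as it rests at the reactant end of the path, all its bonds still as drawn: `CC(C)(C)[CH2:7][CH2:6][N+:1](C)(C)[O-:2]`. N1 carries two methyl groups, the negatively charged oxygen O2 and the methylene carbon C6. C6 is joined to C7, and C7 holds the tert-butyl group and the hydrogen H7. The products are the alkene `C=CC(C)(C)C` and the hydroxylamine `CN(C)O`.

Reading the two sides against each other gives the list of changes. H7-O2 forms. H7-C7 breaks. C6-N1 breaks. C7-C6 rises to a double bond. The atoms involved are O2, N1, C6, C7 and H7, and at the transition state they make up a ring of five atoms, so the oxygen takes a hydrogen from within its own molecule.

That leaves several things open for a chemist who wants to know how this elimination really goes. Does the hydrogen leave C7 as it arrives at O2, or does one of these events wait for the other? Where along the way does the top of the hill lie? How high is that hill, and how much does the answer depend on the method used for the energy?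

Two conventions are needed for the walk along the path. On the energies, energies are given in electronic energy at B3LYP-D3(BJ)/def2-SVP in the gas phase, unless something else is named, and a barrier is counted from the minimum at the reactant end of the path. On the bonds, by bond order is meant the Wiberg bond order in the IAO basis.

The place to look on the way up is the hydrogen and its two partners, O2 on one side and C7 on the other, and beside them the link from C6 to nitrogen. The calculation finds that at 26% of the stretch of the path in which the bonds change the electronic energy at B3LYP-D3(BJ)/def2-SVP in the gas phase is 11.8 kcal/mol above the minimum at the reactant end of the path, with H7-O2 at 1.67 Å (bond order 0.13), H7-C7 at 1.13 Å (0.78), C6-N1 at 1.90 Å (0.63).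

Next comes the question of the summit. According to the calculation, the transition state comes at 46% of the stretch of the path in which the bonds change. Its height comes out as an 18.2 kcal/mol barrier in electronic energy above the minimum at the reactant end of the path at B3LYP-D3(BJ)/def2-SVP in the gas phase. On the same geometries, the second method gives a 27.6 kcal/mol barrier in electronic energy above the minimum at the reactant end of the path at ωB97M-V/def2-TZVP//B3LYP-D3(BJ)/def2-SVP in the gas phase.

Past the summit the thing to watch is again H7: which of its two neighbours holds it now, and what remains between C6 and N1? The calculation shows that at 50% of the stretch of the path in which the bonds change the electronic energy at B3LYP-D3(BJ)/def2-SVP in the gas phase is 16.2 kcal/mol above the minimum at the reactant end of the path, with H7-O2 at 1.09 Å (bond order 0.60), H7-C7 at 1.53 Å (0.26), C6-N1 at 2.10 Å (0.31).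

The remaining question is that of the hydrogen's handover, the giving up by carbon and the taking on by oxygen. For this pair the calculation finds that along the path H7-C7 and H7-O2 change together.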